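Student: For one step, how far apart do its reaction energies lie in two kinds of energy, and which way does the correction run?

Tutor: Let us take a single step and read its structures with care: `C1C[N+:3]([O-:2])=[CH:9]C1.C[C:5](C(F)(F)F)=[O:4]>>C[C@@:5]1(C(F)(F)F)[O:2][N:3]2CCC[C@@H:9]2[O:4]1`. In the carbonyl partner, `C[C:5](C(F)(F)F)=[O:4]`, the carbonyl carbon C5 carries a methyl group and a trifluoromethyl group, and O4 is its carbonyl oxygen. In the other partner, `C1C[N+:3]([O-:2])=[CH:9]C1`, C9 is a ring carbon with one hydrogen and a methylene group next to it, joined by a double bond to N3. The atom N3 carries O2, and the drawing puts a positive formal charge on N3 and a negative one on O2.

The step drawn here, read from left to right, is a 1,3-dipolar cycloaddition of a nitrone to a carbonyl group.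

The nitrone is a five-membered ring of one nitrogen and four carbons. The product side, `C[C@@:5]1(C(F)(F)F)[O:2][N:3]2CCC[C@@H:9]2[O:4]1`, holds a single molecule, drawn as two five-membered rings that share one bond. Two bonds form there. C9-O4 forms between the ring carbon of the nitrone and the carbonyl oxygen. O2-C5 forms between the nitrone oxygen and the carbonyl carbon. C9-N3 drops to a single bond, and O4-C5 drops to a single bond. The formal charges on N3 and O2 are gone from the drawing. C5 and C9 are stereocentres in the product, each with its configuration drawn.

Both reaction energies are taken between the separate, relaxed molecules of the two sides, the reactant side's energy being taken off the product side's; in this class two molecules become one; energies, geometries and harmonic frequencies alike come from B3LYP-D3(BJ)/def2-SVP, gas phase. A correction of +3.9 kcal/mol leads from this step's reaction energy of -21.9 kcal/mol in electronic energy to -18.0 kcal/mol with zero-point energy. Zero-point energy is what vibrations hold even at absolute zero; two molecules end as one, so free motion has turned into further vibrations, and the product side holds more zero-point energy. Whatever the class, over 22,029 computed steps in which two molecules become one, the largest with 28 non-hydrogen atoms, the corrections have their median at +4.5 kcal/mol; +3.4 kcal/mol to +5.6 kcal/mol holds four in five; for a step whose class is not counted, that gives: electronic reaction energy plus 4.5 kcal/mol, margin 1.1 kcal/mol. That margin comes from the classes counted, most of them cycloadditions, and holds less often outside them. The 36 steps counted for this class have their median correction at +3.9 kcal/mol, and four in five of the corrections lie between +3.4 kcal/mol and +4.5 kcal/mol; this step lies inside that range. The class's rule gives a further step's reaction energy with zero-point energy as its electronic reaction energy plus 3.9 kcal/mol, give or take 0.6 kcal/mol (how far that range reaches from its median); a margin here is on the correction alone, not on the reaction energy's own accuracy. The coarser rule, worked on this step, gives -17.4 kcal/mol where the calculation has -18.0 kcal/mol: 0.6 kcal/mol apart, inside the coarser rule's margin of 1.1 kcal/mol. With the class's median, -21.9 kcal/mol plus 3.9 kcal/mol, the estimate for this step, -18.0 kcal/mol, meets the computed value to the tenth; of the two the class's rule lands nearer.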